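A: Start from the drawings. The cyclopropyl member is `C1CC1[N:1]1C[CH2:2]1` and the acetyl member is `CC(=O)[N:1]1C[CH2:2]1`. Both are aziridines, three-membered rings of one nitrogen and two carbons. H2 sits on the ring carbon C2, which is bonded to N1.

B: And the step itself?

A: C2-H2 breaks and N1-H2 forms, as in `C1CC1[N:1]1C[CH2:2]1>>C1CC1[NH+:1]1C[CH-:2]1`. As drawn, the product carries a formal positive charge on N1 and a formal negative charge on C2.

B: Where does the varied group sit relative to those atoms?

A: Directly on N1, the atom that receives H2. C2 is one bond away from it.

B: What would one say from the structures alone?

A: The forecaster reasoned that the height of the step depends mainly on how willingly N1 takes up the proton. It thought that the carbonyl of the acetyl group would share the lone pair of the nitrogen and make it a poorer base. The forecaster argued that a positive nitrogen beside a carbonyl carbon would destabilise the product, and that the transition state would go up with it. The cyclopropyl group was expected to leave the nitrogen an ordinary amine. The forecaster judged that the carbanion carbon would be equally badly off in both members. It therefore expected the cyclopropyl member to have the lower barrier, by the margin that should separate an amine-like from an amide-like proton acceptor.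

B: Conventions before any energy.

A: Agreed: unless something else is named, an energy here is an electronic energy at ωB97M-V/def2-TZVP on geometries from B3LYP-D3(BJ)/def2-SVP in the gas phase, and a barrier is counted from the minimum at the reactant end of the path. On the direction: the blind forecast that the cyclopropyl member would have the lower barrier holds: the barrier in electronic energy above the minimum at the reactant end of the path at ωB97M-V/def2-TZVP//B3LYP-D3(BJ)/def2-SVP in the gas phase for the cyclopropyl member, 67.6 kcal/mol, is lower than that for the acetyl member, 69.4 kcal/mol.

B: And the size of the difference?

A: The blind forecast of 9.0 kcal/mol for the gap by which the cyclopropyl member would lie below the other, both barriers taken in electronic energy above the minimum at the reactant end of the path at ωB97M-V/def2-TZVP//B3LYP-D3(BJ)/def2-SVP in the gas phase, came out 7.2 kcal/mol too large. Between the two members directly, the barrier in electronic energy above the minimum at the reactant end of the path at ωB97M-V/def2-TZVP//B3LYP-D3(BJ)/def2-SVP in the gas phase of the acetyl member lies 1.8 kcal/mol above that of the cyclopropyl member.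

B: Now the saddle points. The group stands on N1. How long is the new bond to that atom?

A: In the optimised structures N1-H2 at the transition state of the cyclopropyl member, 1.14 Å, is shorter than that bond at the transition state of the acetyl member, 1.18 Å.

B: And the bond that H2 leaves?

A: There C2-H2 at the transition state of the acetyl member, 1.40 Å, is shorter than that bond at the transition state of the cyclopropyl member, 1.44 Å.

B: How far along are the two bonds in bond order?

A: A definition is needed: by bond order is meant the Wiberg bond order in the IAO basis, at B3LYP-D3(BJ)/def2-SVP. On that measure the mean share of their change in bond order that the two forming and breaking bonds have made at the transition state of the acetyl member, 59%, is smaller than that at the transition state of the cyclopropyl member, 65%.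

B: Where does that place each transition state on its path?

A: The transition state of the cyclopropyl member is late, and the transition state of the acetyl member is central.

B: How evenly do the two bonds change?

A: The synchronicity at the transition state of the cyclopropyl member, 0.98, and that at the transition state of the acetyl member, 0.98, are about the same.

B: Where does each step end?

A: At the product minima, the reaction energy in electronic energy between the minima at the two ends of the path at ωB97M-V/def2-TZVP//B3LYP-D3(BJ)/def2-SVP in the gas phase for the cyclopropyl member, 53.1 kcal/mol, is lower than that for the acetyl member, 55.9 kcal/mol.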